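The forecaster thought of the sulfur-bearing molecule as a three-atom dipole and of the triple bond as its partner. The step as drawn is `COC(OC)/[C:9](C)=[S+:6]/[O-:8].FC(F)(F)[C:2]#[C:7]C(F)(F)F>>COC(OC)[C@:9]1(C)[S:6][O:8][C:7](C(F)(F)F)=[C:2]1C(F)(F)F`. The step drawn here, read from left to right, is a 1,3-dipolar cycloaddition of a sulfine (a thiocarbonyl oxide) to an alkyne. Partner A is `COC(OC)/[C:9](C)=[S+:6]/[O-:8]`, which bears S6, O8 and C9, and partner B is `FC(F)(F)[C:2]#[C:7]C(F)(F)F`, which bears C2 and C7. In partner A, C9 bears a methyl group and a dimethoxymethyl group. The drawn product holds a five-membered ring of C9, S6, O8, C7 and C2, with a double bond between C7 and C2, and C9-S6 drops to a single bond.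

The forecaster reasoned that the two trifluoromethyl groups would pull the empty orbital of the triple bond low and make it a good partner for the electron-rich end of the dipole. C9 would become a quaternary carbon in the product, and the forecaster reasoned that this should make C9-C2 the longer of the two forming bonds at the transition state. The forecaster argued that oxygen was small and that its bond to carbon was intrinsically short, so O8-C7 should be clearly the shorter distance. The forecaster reasoned that the step should release energy as two sigma bonds replaced pi bonding, and it concluded that the transition state should lie midway between the two ends. The forecaster thought sulfines moderately reactive and the alkyne highly activated. It reasoned that the groups on C9 and the loss of translational and rotational freedom in a bimolecular step would add cost.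

The calculation locates a saddle point with a single imaginary frequency of 341i cm-1. Of the stretching of the two forming bonds in the imaginary mode, C9-C2 makes up 42%. Along the path the bonds change in one stage. The optimised structure has C9-C2 measuring 2.39 Å at the transition state, set against C9-C2 measuring 1.53 Å at the product end of the path. The blind forecast of 2.30 Å for C9-C2 at the transition state came out 0.09 Å too short, which counts as a hit. On the oxygen side, the saddle point shows O8-C7 measuring 1.99 Å, set against O8-C7 measuring 1.34 Å at the product end of the path. The blind forecast of 2.05 Å for O8-C7 at the transition state came out 0.06 Å too long, which counts as a hit.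

The height of the climb comes next, and what follows is enthalpy at ωB97M-V/def2-TZVP on geometries from B3LYP-D3(BJ)/def2-SVP in the gas phase wherever nothing else is named, with each barrier counted from the separated molecules. Between the two sides of the step stands a -54.6 kcal/mol reaction energy in enthalpy between the separate, relaxed molecules of the two sides at ωB97M-V/def2-TZVP//B3LYP-D3(BJ)/def2-SVP in the gas phase. With the saddle point and the minima on both sides kept as optimised at B3LYP-D3(BJ)/def2-SVP, the barrier in enthalpy above the separated molecules in the gas phase comes to 4.8 kcal/mol at B3LYP-D3(BJ)/def2-SVP, 15.5 kcal/mol at B3LYP-D3(BJ)/def2-TZVP, 9.7 kcal/mol at ωB97X-D/def2-SVP, 20.3 kcal/mol at ωB97X-D/def2-TZVP and 15.6 kcal/mol at ωB97M-V/def2-TZVP. The blind forecast of 21.0 kcal/mol for the barrier in enthalpy above the separated molecules at ωB97M-V/def2-TZVP//B3LYP-D3(BJ)/def2-SVP in the gas phase came out 5.4 kcal/mol too high. A continuum medium enters as a shift on that climb. Going from the gas phase to the SMD (solvation model based on density) continuum model of acetonitrile at B3LYP-D3(BJ)/def2-SVP, in electronic energy, raises the barrier, counted from the separated molecules, by 2.0 kcal/mol. Going from the gas phase to the SMD (solvation model based on density) continuum model of toluene at B3LYP-D3(BJ)/def2-SVP, in electronic energy, raises the barrier, counted from the separated molecules, by 1.6 kcal/mol.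

The frontier orbitals of the separate partners are the next thing to look at. Partner A has the HOMO of partner A at -6.5 eV at B3LYP-D3(BJ)/def2-SVP and the LUMO of partner A at -1.9 eV at B3LYP-D3(BJ)/def2-SVP. Partner B has the HOMO of partner B at -9.6 eV at B3LYP-D3(BJ)/def2-SVP and the LUMO of partner B at -1.3 eV at B3LYP-D3(BJ)/def2-SVP. The gap from the HOMO of partner B to the LUMO of partner A at B3LYP-D3(BJ)/def2-SVP, 7.6 eV, is larger than the gap from the HOMO of partner A to the LUMO of partner B at B3LYP-D3(BJ)/def2-SVP, 5.2 eV.

What remains is the electronic state of the saddle point itself. Here by bond order is meant the Wiberg bond order in the IAO basis, by charge the IAO charge, at B3LYP-D3(BJ)/def2-SVP. Partner A has given up 0.14 e of charge at the transition state, and partner B has taken up 0.14 e of charge at the transition state. The new bonds stand at C9-C2 with a bond order of 0.26 at the transition state and O8-C7 with a bond order of 0.36. The bonds already present in the partners carry C9-S6 with a bond order of 1.37, C2-C7 with a bond order of 2.40 and S6-O8 with a bond order of 1.13. C9-C2 has covered 26% of the way to its product bond order, and O8-C7 has covered 31% of the way to its product bond order. At the transition state, O8-C7 and C9-C2 are about equally far along, with a synchronicity of 0.91 at the transition state. The two forming bonds have made 29% of their change in bond order on average at the transition state. The blind forecast that the transition state would be central does not hold: the transition state is early.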